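The bonds of this step change in a ring of six reacting atoms at the transition state, and the step as drawn, with those atoms labelled except for the moving hydrogen, is `CNC(=O)[CH2:2][CH2:5][O:3][C:8](C)=[O:6]>>CNC(=O)[CH:2]=[CH2:5].C[C:8](=[O:3])[OH:6]`. The step drawn here, read from left to right, is an ester pyrolysis (syn elimination of an acid from a carboxylic or carbonic ester). The left side is a single molecule, an acetate ester whose oxygen O3 is bonded to C5, the end carbon of a three-carbon amide chain. The right side is two molecules: an acrylamide with a methyl group on its nitrogen, and acetic acid. H2 starts on C2, the carbon joined to the amide carbonyl, and ends on O6, the carbonyl oxygen of the ester. H2-O6 is the new bond on the product side. H2-C2 and C5-O3 are gone. C2-C5 rises to a double bond, and C5 becomes the methylene end of the acrylamide. O3-C8 rises to a double bond and C8-O6 drops to a single bond. In the acetic acid, O3 is the carbonyl oxygen and O6 is the hydroxyl oxygen carrying the former H2. At the reacting atoms, the amide group stands on C2 and a methyl group on C8. C5 carries hydrogens alone beside its bonds to C2 and O3. The transition state is s-trans: the non-reacting carbonyl group on C2 has its oxygen on the side of its bond to C2 away from the forming double bond C2-C5. In this class one molecule becomes two; everything here is at B3LYP-D3(BJ)/def2-SVP in the gas phase, the geometries and harmonic frequencies too; each reaction energy is the difference between the separate, relaxed molecules of the two sides: what the product side has, less what the reactant side has; free energies are for ideal gases at 298.15 K, each species at 1 atm. In electronic energy the reaction energy is 20.4 kcal/mol, in free energy 4.7 kcal/mol: this step's correction comes to -15.7 kcal/mol. By itself the entropy term is -12.9 kcal/mol: each of the two products has translation and rotation of its own, where the one reactant had a single share; zero-point energy and thermal enthalpy make up the other -2.8 kcal/mol of the correction. Across all classes, over 8,144 computed steps in which one molecule becomes two (none larger than 24 non-hydrogen atoms), -15.1 kcal/mol is the median correction, and from -17.1 kcal/mol to -13.3 kcal/mol lie four in five; where no class is known, take 15.1 kcal/mol off the electronic reaction energy and keep a margin of 2.0 kcal/mol. The margin is too narrow for some kinds of splitting, though, which take off about 18 kcal/mol. The 226 steps counted for this class have their median correction at -14.9 kcal/mol, and four in five of the corrections lie between -15.9 kcal/mol and -14.0 kcal/mol; the step told here stands inside that range. To estimate the reaction energy in free energy of a further step of this class, take 14.9 kcal/mol off its electronic reaction energy and allow 1.0 kcal/mol, that range's farthest reach from its median; what the margin covers is the correction's spread, not the error of a reaction energy. Here the rule by the count of molecules yields 5.3 kcal/mol and the calculation 4.7 kcal/mol: a gap of 0.6 kcal/mol, inside that rule's margin of 2.0 kcal/mol. Worked with the class's median, 20.4 kcal/mol less 14.9 kcal/mol comes to 5.5 kcal/mol, 0.8 kcal/mol from the computed 4.7 kcal/mol, inside the class's margin of 1.0 kcal/mol; on this step the rule by the count of molecules is the closer of the two.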